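Take the drawing and trust nothing else yet: `N#Cc1cccc([N:2]=[N+:6]=[N-:5])c1.C[C:7]#[C:8]c1ccoc1>>C[c:7]1[n:2](-c2cccc(C#N)c2)[n:6][n:5][c:8]1-c1ccoc1`. On N2 sits a benzene ring with a cyano group. N6 and N5 carry no group at all. C7 bears a methyl group, and C8 bears a furan ring. What has to happen is plain from the two sides of the arrow: N2-C7 forms and N5-C8 forms, and the product is a triazole with the substituted ring on N2. At the transition state the reacting atoms form a ring of five atoms: N2, N6, N5, C8 and C7.

What differs from member to member? The alkyne `CC#Cc1ccoc1` stays the same in all five, and the azide changes: `N#Cc1cccc([N:2]=[N+:6]=[N-:5])c1`, `[N-:5]=[N+:6]=[N:2]c1cccc([N+](=O)[O-])c1`, `[N-:5]=[N+:6]=[N:2]c1c(F)c(F)c(F)c(F)c1F`, `N#Cc1ccc([N:2]=[N+:6]=[N-:5])cc1` and `[N-:5]=[N+:6]=[N:2]c1ccc([N+](=O)[O-])cc1`. So the variation sits on the group on N2, and the alkyne carbons see it only across the azide. In the 3-cyanophenyl and 3-nitrophenyl members the cyano or nitro group stands meta to the ring carbon that bears N2. In the 4-cyanophenyl and 4-nitrophenyl members it stands para to that carbon. The pentafluorophenyl member has a fluorine on every remaining ring carbon, two of them next to the carbon that bears N2.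

What would one guess from the structures alone? One would expect the alkyne to be modestly electron rich, since the methyl group and the furan ring should both donate into the triple bond. The forecaster reasoned that the alkyne should give electron density to the azide, so a stronger pull from the group on N2 should mean a lower barrier. The forecaster expected that the pentafluorophenyl member would have the lowest barrier. It reasoned that five fluorines would withdraw strongly and that the two neighbouring fluorines would twist the ring out of the azide plane. A para group should act on N2 by induction and by conjugation, while a meta group should act by induction alone. The forecaster judged that the para members should therefore sit below the meta members. The forecaster assumed that a nitro group would withdraw harder than a cyano group in either place. The 3-cyanophenyl member should then have the highest barrier of the five.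

Any barrier needs its method and its zero named: the setting, unless another is named: electronic energy, ωB97M-V/def2-TZVP//B3LYP-D3(BJ)/def2-SVP, the gas phase, with a barrier measured from the separated molecules.

How high are the five climbs? The blind forecast that the barriers would rise in the order the pentafluorophenyl member, the 4-nitrophenyl member, the 4-cyanophenyl member, the 3-nitrophenyl member and the 3-cyanophenyl member holds as far as the calculation tells them apart: in rising order of the barrier in electronic energy above the separated molecules at ωB97M-V/def2-TZVP//B3LYP-D3(BJ)/def2-SVP in the gas phase: the pentafluorophenyl member, 19.2 kcal/mol; the 3-nitrophenyl member, 20.9 kcal/mol, and the 3-cyanophenyl member, 21.1 kcal/mol, and the 4-cyanophenyl member, 21.3 kcal/mol, and the 4-nitrophenyl member, 21.3 kcal/mol, about the same.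

How wide is the whole spread? The calculation puts it at a range of 2.1 kcal/mol between the lowest and the highest value of the barrier in electronic energy above the separated molecules at ωB97M-V/def2-TZVP//B3LYP-D3(BJ)/def2-SVP in the gas phase in the series. Does a second functional give a spread of its own? It comes with a range of 1.9 kcal/mol between the lowest and the highest value of the barrier in electronic energy above the separated molecules at B3LYP-D3(BJ)/def2-SVP in the gas phase in the series.

Which other quantity changes from member to member? Try the energy of the whole reaction, one group at a time. Begin with the meta cyano group, where the calculation gives a reaction energy for the 3-cyanophenyl member of -70.1 kcal/mol in electronic energy between the separate, relaxed molecules of the two sides at ωB97M-V/def2-TZVP//B3LYP-D3(BJ)/def2-SVP in the gas phase. The nitro group in that same place comes with a reaction energy for the 3-nitrophenyl member of -70.4 kcal/mol in electronic energy between the separate, relaxed molecules of the two sides at ωB97M-V/def2-TZVP//B3LYP-D3(BJ)/def2-SVP in the gas phase. The ring with five fluorines brings a reaction energy for the pentafluorophenyl member of -70.7 kcal/mol in electronic energy between the separate, relaxed molecules of the two sides at ωB97M-V/def2-TZVP//B3LYP-D3(BJ)/def2-SVP in the gas phase. The para cyano group brings a reaction energy for the 4-cyanophenyl member of -69.4 kcal/mol in electronic energy between the separate, relaxed molecules of the two sides at ωB97M-V/def2-TZVP//B3LYP-D3(BJ)/def2-SVP in the gas phase. Its nitro partner comes to a reaction energy for the 4-nitrophenyl member of -69.1 kcal/mol in electronic energy between the separate, relaxed molecules of the two sides at ωB97M-V/def2-TZVP//B3LYP-D3(BJ)/def2-SVP in the gas phase.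

The saddle points themselves are the next thing to inspect, and the terms have to be clear. Charges are IAO charges and bond orders are Wiberg bond orders in the IAO basis, at B3LYP-D3(BJ)/def2-SVP.

What does the new bond at the furan end look like there? The optimised structures have an N5-C8 distance of 2.12 Å at the transition state of the 3-cyanophenyl member, an N5-C8 distance of 2.11 Å at the transition state of the 3-nitrophenyl member and an N5-C8 distance of 2.14 Å at the transition state of the pentafluorophenyl member. The para members have an N5-C8 distance of 2.11 Å at the transition state of the 4-cyanophenyl member and an N5-C8 distance of 2.10 Å at the transition state of the 4-nitrophenyl member.

How far have the bonds come on the scale of bond order? On average the two forming bonds stand at 22% of their change in bond order at the transition state of the 3-cyanophenyl member, and on average the two forming bonds stand at 22% of their change in bond order at the transition state of the 3-nitrophenyl member. On average the two forming bonds stand at 21% of their change in bond order at the transition state of the pentafluorophenyl member. On average the two forming bonds stand at 22% of their change in bond order at the transition state of the 4-cyanophenyl member, and on average the two forming bonds stand at 22% of their change in bond order at the transition state of the 4-nitrophenyl member. Where on the path does that place the saddle point? The transition state is early in all five members.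

How evenly do the two new bonds change? The meta members and the fluorinated one come with a synchronicity of 0.87 at the transition state of the 3-cyanophenyl member, a synchronicity of 0.86 at the transition state of the 3-nitrophenyl member and a synchronicity of 0.87 at the transition state of the pentafluorophenyl member. The para pair comes with a synchronicity of 0.86 at the transition state of the 4-cyanophenyl member and a synchronicity of 0.85 at the transition state of the 4-nitrophenyl member.

Does the charge on the azide end shift with the group on N2? The calculation has N5 with a charge of -0.13 e at the transition state of the 3-cyanophenyl member, N5 with a charge of -0.13 e at the transition state of the 3-nitrophenyl member and N5 with a charge of -0.12 e at the transition state of the pentafluorophenyl member. For the para pair it has N5 with a charge of -0.13 e at the transition state of the 4-cyanophenyl member and N5 with a charge of -0.12 e at the transition state of the 4-nitrophenyl member.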